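`[Pd+:1]([c:4]1n[nH]c2c1c(NS(=O)(=O)c1ccc(cc1)OC)ccc2)(<-[OH:6][B-:3]([c:5]1cccs1)(O)O)<-[P:2](C1CCCCC1)(C1CCCCC1)C1CCCCC1`

Next to the metal stand an indazolyl ring, bonded through C4, and the oxygen O6 of a boronate, whose boron B3 holds a thienyl ring through C5 along with further hydroxyl groups. The indazole keeps its hydrogen on ring nitrogen and carries on its benzene ring a sulfonamide that ends in a methoxyphenyl group. The drawing places a positive charge on Pd1 and a negative charge on B3 at the start: `[Pd+:1]([c:4]1n[nH]c2c1c(NS(=O)(=O)c1ccc(cc1)OC)ccc2)(<-[OH:6][B-:3]([c:5]1cccs1)(O)O)<-[P:2](C1CCCCC1)(C1CCCCC1)C1CCCCC1>>[Pd:1](<-[P:2](C1CCCCC1)(C1CCCCC1)C1CCCCC1)(<-[OH:6][B:3](O)O)([c:4]1c2c(cccc2[nH]n1)NS(c1ccc(cc1)OC)(=O)=O)[c:5]1cccs1` Pd1 carries tricyclohexylphosphine through P2. The step is an aryl transfer from boron to palladium (a transmetalation). The drawing leaves it out, but C5 bridges B3 and Pd1 from the start. Geometries and energies come from OrbMol v2, a neural network potential. C5 leaves B3 for Pd1. In the end form O6 stays on Pd1, B3 carries no charge, and the indazolyl and thienyl rings both sit on the metal. This is one step of the cycle, from a complex taken as formed.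

The forecaster read palladium as a cationic square-planar centre, with O6 opposite C4 and C5 already leaning into the site opposite P2. The anionic boronate was judged a strong carbon donor and the thiophene electron-rich, so C5 seemed likely to slide easily from boron to palladium. Much of the reorganisation appeared already done in the starting minimum, where the ring through Pd1, O6, B3 and C5 was preorganised, which left ring strain and the partial loss of the bond between carbon and boron as the main cost, offset by growing overlap between palladium and carbon. The thienyl pi system was also thought to support the saddle point by holding on through its ipso carbon as boron departed, and on these grounds the forecaster looked for a low barrier. For the product it pictured a strong bond from palladium to the aryl carbon and neutral boric acid held only as a weak oxygen donor, with the charge separation collapsing and boron regaining planarity and oxygen pi donation, all of which pointed to a clearly exothermic step. The strong pull of C4 was taken to weaken the hold on O6 without detaching it, and the aryl groups ending up cis made the place of C5 seem reasonable. The saddle point was pictured as fairly early to central, with the forming bond well advanced but still stretched and the breaking bond lengthened.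

The calculation answers first on energy, then on geometry. Read electronic energy, gas phase, counted from the starting form. Along this path it finds a 4.5 kcal/mol barrier. Only one starting conformer was followed. The second minimum sits 7.6 kcal/mol below the first, which leaves a barrier of 12.1 kcal/mol for the way back. For the barrier the guess was 9.0 kcal/mol, 4.5 kcal/mol too high. The forecast of -18.0 kcal/mol for end minus start was 10.4 kcal/mol too low. The potential was fitted to reproduce ωB97M-V/def2-TZVPD.

The geometry then tests the forecast's picture of the bonds. At the saddle point C5 stands opposite P2, and O6 opposite C4. Pd1-C5 is 2.29 Å before the step, 2.11 Å at the saddle point and 2.02 Å after the step. The forecast of 2.22 Å for the forming bond at the saddle point was 0.11 Å too long. C5-B3 is 1.68 Å before the step and 1.95 Å at the saddle point. The guess for the breaking bond at the saddle point, 1.90 Å, lay 0.05 Å too short. Before the step the total of the angles between the oxygens at B3 is 329°, at the saddle point 341°, after the step 360°. At the saddle point B3-O6 comes to 1.51 Å; it is 1.57 Å before the step and 1.43 Å after the step. The angle Pd1-C5-B3 goes from 86° before the step to 83° at the saddle point. Pd1-O6 is 2.11 Å before the step and 2.13 Å at the saddle point. Pd1-P2 is 2.29 Å before the step, 2.35 Å at the saddle point and 2.44 Å after the step.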